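The bonds to look for in `CC(C)O[C:5](=[O:9])[CH2:4][Si:7](C)(C)C>>CC(C)O[C:5]([O:9][Si:7](C)(C)C)=[CH2:4]` are Si7-O9, which has to be made, and Si7-C4, which has to be broken. As drawn, from left to right, this step is a 1,3-shift of a silyl group from carbon to oxygen. On the left stands the isopropyl ester of trimethylsilylacetic acid. Its carbonyl carbon C5 carries the double bond to O9, the isopropoxy oxygen and the methylene carbon C4. C4 holds two hydrogens, C5 and the silicon Si7, and Si7 carries three methyl groups beside C4. On the right stands an isomer of that ester, a silyl ketene acetal, with no carbonyl group left. C4 is now a methylene end, bonded to C5 and its two hydrogens. C4-C5 rises to a double bond, and C5-O9 drops to a single bond. C5 now has two oxygens on single bonds, the isopropoxy oxygen and O9. O9, which had C5 as its one partner on the left, now bridges C5 and Si7. Si7 has O9 as its fourth partner, next to the three methyl groups. Both levels are run on one set of geometries, from B3LYP-D3(BJ)/def2-SVP; each reaction energy is taken between the reactant and the product, each at its lowest located minimum; the energies are electronic, in the gas phase. From M06-2X/def2-TZVP to ωB97M-V/def2-TZVP this step's reaction energy goes from 1.3 kcal/mol to 4.1 kcal/mol: the reaction energy shifts by +2.8 kcal/mol. For this class (203 counted steps), the shift has its median at +2.9 kcal/mol; +2.5 kcal/mol to +3.4 kcal/mol holds eight of ten; this step, one of those counted, lies inside that span. For a further step in this class, the class's rule gives its reaction energy at ωB97M-V/def2-TZVP as the one at M06-2X/def2-TZVP plus 2.9 kcal/mol, usually to within 0.5 kcal/mol (how far the span above reaches from its median); such a margin covers the move from one level to the other and says nothing of the error left at the second. For this step the rule yields 1.3 kcal/mol plus 2.9 kcal/mol, that is 4.2 kcal/mol; the value computed at ωB97M-V/def2-TZVP is 4.1 kcal/mol; 0.1 kcal/mol apart, inside the margin.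

How often such an estimate holds was counted on some computed cases of the class; for further cases it may hold less often.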